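How far along its path does the saddle point lie in this step: `CC(C)[C@H:8]1[CH:9]=[CH:1][CH2:4][CH:5]=[CH:11]1>>CC(C)[c:8]1[cH:9][cH:1][cH:4][cH:5][cH:11]1.[H][H]`?

Start with the bonds that have to be made and broken: H8-H4 forms, H8-C8 breaks and C4-H4 breaks. The step drawn here, read from left to right, is a loss of dihydrogen from a cyclohexa-1,4-diene to an arene.

Now take the structures one at a time. The reactant is the diene `CC(C)[C@H:8]1[CH:9]=[CH:1][CH2:4][CH:5]=[CH:11]1`, a six-membered carbon ring. Walk round it from C8: C8 is joined to C9, C9 to C1, C1 to C4, C4 to C5, C5 to C11, and C11 back to C8. Two of these ring bonds are drawn double, C9-C1 and C5-C11. The other four, C8-C9, C1-C4, C4-C5 and C8-C11, are drawn single.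

The two carbons that give up a hydrogen are C8 and C4. Two ring atoms stand between them on each way round: C9 and C1 on one side, C11 and C5 on the other. C8 carries H8 and the isopropyl group, joined through that group's central carbon. C4 is a ring methylene carbon: it carries H4 and a second hydrogen, and no other group. C9, C1, C5 and C11 each carry one hydrogen. So the isopropyl group is the one substituent on the ring. It stands on C8, with C9 and C11 as ring neighbours, while the neighbours of C4, namely C1 and C5, bear hydrogen alone.

The products are the arene `CC(C)[c:8]1[cH:9][cH:1][cH:4][cH:5][cH:11]1` and dihydrogen `[H][H]`. The arene has the same six ring carbons in the same order, and its six ring bonds are drawn alike, as in benzene. C8 still bears the isopropyl group and now has no hydrogen. C4 keeps its second hydrogen. H8 and H4 start on two separate carbons, C8 and C4, and end joined to each other in a molecule of their own. No ring bond breaks, and the ring stays closed throughout. C8-C9, C8-C11, C1-C4 and C4-C5 gain double-bond character. C9-C1 and C5-C11, drawn double in the diene, stand in the arene as ring bonds like the other four. Nothing changes inside the isopropyl group as drawn.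

At B3LYP-D3(BJ)/def2-SVP in the gas phase: electronic energies, counted from the minimum at the reactant end of the path; a bond's progress is the share made of its change in Wiberg bond order between the path's two ends. This step's barrier is 45.3 kcal/mol and its reaction energy -4.3 kcal/mol. At the saddle point H8-H4 measures 1.04 Å (bond order 0.41), H8-C8 measures 1.51 Å (bond order 0.46) and C4-H4 measures 1.48 Å (bond order 0.47). At the saddle point the three forming and breaking bonds have come 47% of their way on the mean; its class, 45 steps computed alike, has a median of 47%, with eight of ten from 46% to 48%: this step lies at that median. These steps split at their median reaction energy, -3.4 kcal/mol: the more downhill half has its saddle points at a median of 46%, the other half at 48%: in this class the bonds have come less far at the saddle points of the more downhill steps; this step is of the more downhill half. The 87 classes computed alike, cut in three by their median reaction energies: in the most downhill third (-107.9 kcal/mol to -31.5 kcal/mol) the classes' saddle points lie at a median of 27%, in the middle third at 39%, in the third at the uphill end (-9.5 kcal/mol to +39.7 kcal/mol) at 51%; this step's class, at -3.4 kcal/mol, is of the last third; for related steps textbooks know this direction, the more downhill the earlier the saddle point, as the Hammond postulate. A next step of this step's class has one point to allow for around the class's median: eight of ten or more of its steps keep within that; less far the more downhill that next step is.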